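In `C[C:6](CO)([CH:7]=[C:5]=N)[CH2:8]N>>[H]/N=[C:5](/[CH:7]=[C:6](\C)CO)[CH2:8]N`, C6 is a quaternary carbon carrying a methyl group, a hydroxymethyl group and the aminomethyl carbon C8, and its fourth neighbour, C7, is doubly bonded to C5, which is doubly bonded to nitrogen. The aminomethyl carbon C8 moves from C6 to C5. C8-C6 breaks, C8-C5 forms, C5-C7 drops to a single bond and C6-C7 rises to a double bond. At the transition state the reacting atoms form a ring of four atoms.

The forecaster reasoned that this thermal shift of a saturated alkyl group across a three-carbon unit could not run as a smoothly orbital-matched process. It reasoned that C8 would have to pass through a stretched arrangement with weak bonds to both C6 and C5. The forecaster expected the barrier to be the cost of that arrangement with no solvent to stabilise charge separation. The forecaster argued that C8-C6 would have to stretch substantially before C8 could come close enough to C5 to bond. The forecaster expected C8-C6 to change before C8-C5 and the path to run in two stages through the single transition state. The forecaster judged that a strongly downhill step with so displaced a geometry would have a central transition state.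

For the path itself, unless something else is named, an energy here is an electronic energy at B3LYP-D3(BJ)/def2-SVP in the gas phase, and a barrier is counted from the minimum at the reactant end of the path. Throughout, bond orders are Wiberg bond orders in the IAO basis. The atom to follow is C8: at 51% of the stretch of the path in which the bonds change the electronic energy at B3LYP-D3(BJ)/def2-SVP in the gas phase is 76.8 kcal/mol above the minimum at the reactant end of the path, with C8-C5 at 2.26 Å (bond order 0.21), C8-C6 at 2.29 Å (0.53).

Where does the transition state lie? The transition state lies at 63% of the stretch of the path in which the bonds change. The blind forecast that the transition state would be central holds: judged by how far the bond changes have come at the transition state, 56% on average (under 40% early, over 60% late), the transition state is central; the per cent of the stretch says where it lies on the way, which is another measure.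

How high is the barrier? The calculation gives a 90.1 kcal/mol barrier in electronic energy above the minimum at the reactant end of the path at ωB97M-V/def2-TZVP//B3LYP-D3(BJ)/def2-SVP in the gas phase. The path's own profile has an 82.5 kcal/mol barrier in electronic energy above the minimum at the reactant end of the path at B3LYP-D3(BJ)/def2-SVP in the gas phase. The blind forecast of 42.0 kcal/mol for the barrier in electronic energy above the minimum at the reactant end of the path at B3LYP-D3(BJ)/def2-SVP in the gas phase was 40.5 kcal/mol too low.

Do the two bonds at C8 change together or one after the other? C8-C6 reaches half of its change at 54% of the stretch of the path in which the bonds change, and C8-C5 reaches half of its change at 66% of that stretch. As for the sequence, the blind forecast that C8-C6 would change before C8-C5 along the path has the numbers leaning in its favour: they put C8-C6 ahead, though not by enough on every measure for a firm call. On the shape of the path: the forecast that the path would run in two stages does not hold: along the path the bonds change in one stage.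

Then, for C8-C5 and C8-C6, at 99% of the stretch of the path in which the bonds change the electronic energy at B3LYP-D3(BJ)/def2-SVP in the gas phase is 45.0 kcal/mol above the minimum at the reactant end of the path, with C8-C5 at 1.77 Å (bond order 0.89), C8-C6 at 2.54 Å (0.01). The point at 99% of that stretch is not the path's end: its energy stands 54.1 kcal/mol above the minimum at the product end of the path. The whole step has a -9.1 kcal/mol reaction energy in electronic energy between the minima at the two ends of the path at B3LYP-D3(BJ)/def2-SVP in the gas phase.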